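`Fc1cccc([C:2]#[N+:4][O-:9])c1.O=C[C:8](Cl)=[CH2:1]`

The ring of atoms in which the bonds change has five members at the saddle point, C2, N4, O9, C1 and C8, and it belongs to this reaction: `Fc1cccc([C:2]#[N+:4][O-:9])c1.O=C[C:8](Cl)=[CH2:1]>>O=C[C@:8]1(Cl)[C:2](c2cccc(F)c2)=[N:4][O:9][CH2:1]1`. The step drawn here, read from left to right, is a 1,3-dipolar cycloaddition of a nitrile oxide to an alkene.

Which molecule brings N4 and O9? That is `[O-:9][N+:4]#[C:2]c1cccc(F)c1`, the nitrile oxide of the pair. C2 is joined to N4 by a triple bond, N4 carries a positive formal charge, and O9, bonded to N4 alone, carries a negative one. C2 has one further substituent, a phenyl ring with a fluorine meta to the point of attachment.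

What is the alkene? It is `[CH2:1]=[C:8](Cl)C=O`, with a double bond between C8 and C1. C1 is a terminal methylene carbon bearing two hydrogens. C8 bears both substituents of the alkene, a chlorine atom and a formyl group.

Which atoms join? Two bonds form, C2-C8 and O9-C1. The carbon end of the nitrile oxide thus meets the alkene carbon with the chlorine and the formyl group, and the oxygen end meets the methylene carbon.

What becomes of the multiple bonds? C2-N4 drops to a double bond, and C8-C1 drops to a single bond. No bond breaks in the drawn structures.

What is new in the product, `O=C[C@@:8]1(Cl)[CH2:1][O:9][N:4]=[C:2]1c1cccc(F)c1`? It has a ring that the reactants lack, and N4 and O9 carry no formal charge in it. C2 bears the fluorinated phenyl ring and its double bond to N4. C8 is a stereocentre, drawn in one configuration, with four different neighbours: the chlorine atom, the formyl carbon, C2 and C1.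

B3LYP-D3(BJ)/def2-SVP for energies, geometries and harmonic frequencies alike, ideal gases at 298.15 K and 1 atm each; in this class two molecules meet at the saddle point, and barriers count from the separated molecules. Added here are the changes in zero-point energy and thermal enthalpy and the entropy term, which is minus the temperature times the change in entropy. 7.8 kcal/mol in electronic energy, 21.3 kcal/mol in free energy: a correction of +13.5 kcal/mol. The entropy term alone comes to +13.2 kcal/mol: at the saddle point two molecules move as one unit, and free motion has turned into vibration. 1,460 reactions of the class are counted: their median correction is +13.2 kcal/mol, and four of five run from +11.6 kcal/mol to +14.5 kcal/mol; here it lies inside that range. Adding 13.2 kcal/mol to the electronic barrier of each of these reactions gave the one in free energy to within 1.6 kcal/mol in at least four cases in five: the margin to keep. This reaction's own sum, 21.0 kcal/mol, misses the computed 21.3 kcal/mol by 0.3 kcal/mol: inside the margin.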